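What do the groups around the reacting atoms look like? The molecule `Fc1cc(F)cc([C@:8]23O[C@H:9]([CH:6]=[CH:5]2)[C:1](C(F)(F)F)=[C:3]3C(F)(F)F)c1` is bicyclic: an oxygen bridge and two two-carbon bridges all join the bridgeheads C8 and C9. C8 carries a difluorophenyl ring, and C9 carries a hydrogen. In one carbon bridge, C1 and C3 are joined by a double bond and each carries a trifluoromethyl group. C1 is bonded to C9, and C3 is bonded to C8. In the other carbon bridge, C5 and C6 are also joined by a double bond, but each carries a hydrogen. C5 is bonded to C8, and C6 is bonded to C9.

Which bonds change on each path? The molecule can lose either carbon bridge, and in both cases the oxygen bridge stays and a furan ring is left. The bridge with the two trifluoromethyl groups is the more substituted bridge, and the one with the hydrogens is the less substituted bridge. When C1 and C3 leave, C8-C3 and C9-C1 break, C8-C5 and C6-C9 gain double-bond character, C1-C3 becomes a triple bond, and the products are `Fc1cc(F)cc(-[c:8]2[cH:5][cH:6][cH:9]o2)c1` and `FC(F)(F)[C:1]#[C:3]C(F)(F)F`. When C5 and C6 leave, C8-C5 and C9-C6 break, C8-C3 and C1-C9 gain double-bond character, C5-C6 becomes a triple bond, and the products are `Fc1cc(F)cc(-c2occ(C(F)(F)F)c2C(F)(F)F)c1` and `C#C`.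

What could be said from the structures alone? The forecaster reasoned that the trifluoromethyl groups would weaken the bonds from C8 and C9 to C1 and C3. It argued that their inductive pull should leave C1 and C3 electron poor, and that charge separation at the transition state would be well accommodated there. The departing alkyne was expected to tolerate both groups comfortably, and the furan left behind would keep its aryl conjugation at C8. The forecaster thought that the other path would have to stretch two bonds to carbons with no stabilizing substituent. It reasoned that acetylene should be a high-energy fragment, and that two trifluoromethyl groups on adjacent ring carbons should weaken the furan being built. The forecaster expected that the loss of the more substituted bridge would have the lower barrier, by a clear margin, and it guessed a figure for that margin.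

Unless something else is named, an energy here is an electronic energy at ωB97M-V/def2-TZVP on geometries from B3LYP-D3(BJ)/def2-SVP in the gas phase, and a barrier is counted from the reactant at its lowest located minimum. On the order of the two barriers: the blind forecast that the loss of more substituted bridge path would have the lower barrier holds: the barrier in electronic energy above the reactant at its lowest located minimum at ωB97M-V/def2-TZVP//B3LYP-D3(BJ)/def2-SVP in the gas phase on the loss of less substituted bridge path, 40.0 kcal/mol, is higher than that on the loss of more substituted bridge path, 35.9 kcal/mol. The blind forecast of 6.0 kcal/mol for the gap by which the loss of more substituted bridge path would lie below the other, both barriers taken in electronic energy above the reactant at its lowest located minimum at ωB97M-V/def2-TZVP//B3LYP-D3(BJ)/def2-SVP in the gas phase, came out 1.9 kcal/mol too large, which counts as a hit.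

How do the two transition states stand in energy? The barrier in electronic energy above the reactant at its lowest located minimum at ωB97M-V/def2-TZVP//B3LYP-D3(BJ)/def2-SVP in the gas phase of the loss of less substituted bridge path lies 4.1 kcal/mol above that of the loss of more substituted bridge path. The loss of more substituted bridge path is favoured over the loss of less substituted bridge path, of the paths computed.

What do the two saddle points share? On each path, one bond at C8 and one bond at C9 must break. Charges are IAO charges and bond orders are Wiberg bond orders in the IAO basis, at B3LYP-D3(BJ)/def2-SVP. The two paths are about the same in the mean share of their change in bond order that the two breaking bonds have made, the charge on C8 and the charge on C9, all at the transition state.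

Where do the two saddle points differ? One measure is the balance between the two breaking bonds: the synchronicity at the transition state of the loss of less substituted bridge path, 0.94, is larger than that at the transition state of the loss of more substituted bridge path, 0.87.

A second measure lies on the carbons of the departing bridge. The carbons that leave with the trifluoromethyl groups are C1 and C3, and the calculation has a charge of -0.08 e on C1 at the transition state of the loss of more substituted bridge path and a charge of -0.12 e on C3. The carbons that leave with the hydrogens are C6 and C5, which show a charge of -0.20 e on C6 at the transition state of the loss of less substituted bridge path and a charge of -0.20 e on C5.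

What about the separated products? Each side holds one furan and one alkyne, with the trifluoromethyl groups on the furan in one case and on the alkyne in the other. The reaction energy in electronic energy between the separate, relaxed molecules of the two sides at ωB97M-V/def2-TZVP//B3LYP-D3(BJ)/def2-SVP in the gas phase on the loss of more substituted bridge path, 23.2 kcal/mol, is higher than that on the loss of less substituted bridge path, 15.1 kcal/mol.

And the barriers on the method that supplied the geometries? The barrier in electronic energy above the reactant at its lowest located minimum at B3LYP-D3(BJ)/def2-SVP in the gas phase on the loss of less substituted bridge path, 34.2 kcal/mol, is higher than that on the loss of more substituted bridge path, 28.8 kcal/mol.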